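`C[C:9]1=[CH:3][C@@H:6](c2ccncc2)[O:7]1>>C[C:9](/[CH:3]=[CH:6]/c1ccncc1)=[O:7]`

`C[C:9]1=[CH:3][C@H:6](C(F)F)[O:7]1>>C[C:9](/[CH:3]=[CH:6]/C(F)F)=[O:7]`

As drawn, from left to right, either reaction is a four-electron ring opening of a 2H-oxete.

The single change between the two structures is the group on C6: a pyridine ring joined through the carbon opposite its nitrogen in the 4-pyridyl member, and a difluoromethyl group in the difluoromethyl member, with both fluorines on the carbon joined to C6. The rest of the skeleton is shared, so the notes on the bonds cover both. Each reactant has a four-membered ring made of one oxygen and three carbons. Going round it: O7, C9, C3, C6, and back to O7. C9 carries a methyl group and is double-bonded to C3. C3 carries one hydrogen. C6 carries one hydrogen and the varied group, and it is a stereocentre. O7-C6 breaks, and no new bond forms between atoms that were apart. C9-C3 drops to a single bond, O7-C9 rises to a double bond, and C3-C6 rises to a double bond. The varied group therefore sits directly on an atom that loses a bond, and it stays on C6 throughout. Both products are open-chain methyl ketones with a trans double bond between C3 and C6: that chain ends in the pyridine ring in the 4-pyridyl member, and in the difluoromethyl group in the difluoromethyl member.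

Each structure is the one optimised at B3LYP-D3(BJ)/def2-SVP, whatever the level of its energy; every barrier below is an electronic energy in the gas phase; gaps of 1.0 kcal/mol or less are left uncalled; the two barriers have the same kind of zero: the reactant at its lowest located minimum.

For the 4-pyridyl member the barrier at B3LYP-D3(BJ)/def2-SVP is 19.9 kcal/mol, for the difluoromethyl member it is 28.8 kcal/mol: the two lie 8.9 kcal/mol apart, and the 4-pyridyl member has the lower barrier.

At B3LYP-D3(BJ)/def2-TZVP the barrier is 17.6 kcal/mol for the 4-pyridyl member and 27.2 kcal/mol for the difluoromethyl member: the two lie 9.6 kcal/mol apart, and the 4-pyridyl member has the lower barrier.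

Between B3LYP-D3(BJ)/def2-SVP and B3LYP-D3(BJ)/def2-TZVP the two barriers move by -2.3 kcal/mol (the 4-pyridyl member) and -1.6 kcal/mol (the difluoromethyl member); the difluoromethyl member's barrier less the 4-pyridyl member's makes a gap of +8.9 kcal/mol before the change and of +9.6 kcal/mol after, a move of 0.7 kcal/mol.

Over 368 counted pairs, made of 264 reactions of this class, a gap moves by 0.3 kcal/mol in the median where a barrier moves by 1.8 kcal/mol (sizes alone), and by 0.6 kcal/mol or less in eight pairs of ten; where the gap is called at B3LYP-D3(BJ)/def2-SVP, in 296 pairs, the order holds at B3LYP-D3(BJ)/def2-TZVP in 291, turns in none and is too close to call in 5; this pair is one of those counted.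

Should a further pair of this class come up, the gap at B3LYP-D3(BJ)/def2-TZVP is estimated as the gap at B3LYP-D3(BJ)/def2-SVP, plus or minus 0.6 kcal/mol in eight cases of ten; a barrier by itself moves by 1.8 kcal/mol in the median, at least twice as far as a gap (0.3 kcal/mol); these numbers are on the change of level alone, not on how true either level is.

Worked on this pair: a move of 0.7 kcal/mol, beyond the allowance of 0.6 kcal/mol; the 4-pyridyl member has the lower barrier at B3LYP-D3(BJ)/def2-SVP and at B3LYP-D3(BJ)/def2-TZVP alike: the order holds.

How often such an estimate holds was counted on some computed cases of the class; for further cases it may hold less often.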